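Let us start at the board with the step as drawn: `COC/[CH:3]=[CH:5]/[CH:6]=[CH2:1].C1COC([CH:4]=[O:9])O1>>COC[C@H:3]1[CH:5]=[CH:6][CH2:1][O:9][C@@H:4]1C1OCCO1`. C3 carries a methoxymethyl group, and its neighbour C5 carries only hydrogen. C1 is a bare methylene end. C4 is the aldehyde carbon, and it carries a dioxolane ring, joined through the ring carbon that stands between the two ring oxygens. O9 is the aldehyde oxygen.

As drawn, from left to right, this step is a hetero-Diels-Alder reaction of a diene with a heterodienophile.

The drawing tells us what has to happen. C3-C4 forms and C1-O9 forms, and these two new bonds close the product ring of six atoms. C5-C6 rises to a double bond, while C3-C5, C6-C1 and C4-O9 each drop to a single bond. The transition state on this path is exo, and its reacting atoms form a ring of six atoms.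

Now, what do we mean when we say "the barrier" of this one saddle point? Which kind of energy do we quote, and where do we begin the count?

Here the level is ωB97M-V/def2-TZVP//B3LYP-D3(BJ)/def2-SVP in the gas phase, energies are told in electronic energy and a barrier is measured from the separated molecules, save where something else is named. On that footing the calculation gives a 21.7 kcal/mol barrier in electronic energy above the separated molecules at ωB97M-V/def2-TZVP//B3LYP-D3(BJ)/def2-SVP in the gas phase.

Let us walk along the kinds of energy. Zero-point energy comes next, and the step carries a 24.4 kcal/mol barrier in electronic energy with zero-point energy above the separated molecules at ωB97M-V/def2-TZVP//B3LYP-D3(BJ)/def2-SVP in the gas phase. The enthalpy of activation is the difference in enthalpy between the saddle point and the starting molecules at the chosen temperature. For this step we write a 23.2 kcal/mol barrier in enthalpy above the separated molecules at ωB97M-V/def2-TZVP//B3LYP-D3(BJ)/def2-SVP in the gas phase. Free energy comes in with a 38.8 kcal/mol barrier in free energy (harmonic, 1 atm) above the separated molecules at ωB97M-V/def2-TZVP//B3LYP-D3(BJ)/def2-SVP in the gas phase. The treatment of the low modes brings us to a 39.3 kcal/mol barrier in free energy (low modes after Grimme, 1 atm) above the separated molecules at ωB97M-V/def2-TZVP//B3LYP-D3(BJ)/def2-SVP in the gas phase. Then the standard state changes, and the board shows a 37.4 kcal/mol barrier in free energy (low modes after Grimme, 1 M) above the separated molecules at ωB97M-V/def2-TZVP//B3LYP-D3(BJ)/def2-SVP in the gas phase. The harmonic partner of that entry is a 36.9 kcal/mol barrier in free energy (harmonic, 1 M) above the separated molecules at ωB97M-V/def2-TZVP//B3LYP-D3(BJ)/def2-SVP in the gas phase.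

Every count so far starts from the separated molecules. The two partners also form a complex, and that minimum offers a second starting point. Moving the zero there, we find a 24.6 kcal/mol barrier in electronic energy above the complex of the two partners at ωB97M-V/def2-TZVP//B3LYP-D3(BJ)/def2-SVP in the gas phase. Beside it we write a 29.7 kcal/mol barrier in free energy (harmonic, 1 M) above the complex of the two partners at ωB97M-V/def2-TZVP//B3LYP-D3(BJ)/def2-SVP in the gas phase.

How far apart do the two zeros lie?

Counted from the complex of the two partners the barrier in electronic energy at B3LYP-D3(BJ)/def2-SVP in the gas phase is 6.0 kcal/mol higher than counted from the separated molecules. One caution: in a basis of this size each partner borrows the other's basis functions once the two are close, which lowers the complex and the transition state by a few kcal/mol against the separated molecules (basis-set superposition).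

Where does the step lead? The path ends with a reaction energy that comes to -21.7 kcal/mol in electronic energy between the minima at the two ends of the path at B3LYP-D3(BJ)/def2-SVP in the gas phase. It also shows a reaction energy that comes to -24.0 kcal/mol in electronic energy between the minima at the two ends of the path at ωB97M-V/def2-TZVP//B3LYP-D3(BJ)/def2-SVP in the gas phase.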